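Which bonds have to be made and broken when this urea splits into two molecules, and how far apart do its barrier values lie between two kinds of calculation?

In `C=[CH:7][NH:6][C:9](=O)[NH:1]C>>C=[CH:7][NH:1]C.O=[C:9]=[NH:6]`, the bond to make is N1-C7, and the bonds to break are N6-C7 and N1-C9. A carbon-nitrogen bond forms, two carbon-nitrogen bonds break and a carbon-nitrogen single bond becomes a double bond: this step and the other members of its class, steps that start from one molecule, taken from a public data set and computed anew, share this pattern of bonds. For the class it counts which bonds change and which of them share an atom, nothing else in the molecule; no member has more than 10 non-hydrogen atoms.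

Start with the reactant, `C=[CH:7][NH:6][C:9](=O)[NH:1]C`, a urea. C9 is its carbonyl carbon, joined to an oxygen by a double bond and to the two nitrogens, N1 and N6. N1 bears a methyl group and a hydrogen. N6 bears a hydrogen and a vinyl group, attached through C7; C7 carries one hydrogen and is double-bonded to a terminal methylene carbon. In this one step the vinyl group passes from N6 to N1, and N1 parts from C9. At the saddle point, N1, C7, N6 and C9 form a ring of four atoms. Two molecules come out. One is `C=[CH:7][NH:1]C`, a vinylamine in which the new N1-C7 bond places the vinyl group on N1, beside its methyl group and hydrogen. The other is isocyanic acid, `[NH:6]=[C:9]=O`. In it N6-C9 rises to a double bond, and C9 now carries two double bonds, one to oxygen and one to N6, which bears a single hydrogen.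

Gas phase, electronic energies, barriers from the minimum at the reactant end of the path; the geometries come from B3LYP-D3(BJ)/def2-SVP. At B3LYP/def2-SVP this step's barrier is 71.4 kcal/mol, at B3LYP-D3(BJ)/def2-SVP 70.8 kcal/mol: a move by -0.6 kcal/mol. The 162 steps of its class computed alike show -0.7 kcal/mol in the median for that change, eight of ten between -1.6 kcal/mol and +0.2 kcal/mol: this step lies inside that span. A median move of -0.7 kcal/mol is less than the scatter around it: the allowance counts for more than the median; the barrier at B3LYP-D3(BJ)/def2-SVP of a next step computed alike is estimated by its barrier at B3LYP/def2-SVP with the class's median added, give or take 0.9 kcal/mol: eight of ten or more of the counted steps lay inside. If nothing is added, this step's barrier at B3LYP/def2-SVP is 0.6 kcal/mol off the one at B3LYP-D3(BJ)/def2-SVP; with the median added the sum reads 70.7 kcal/mol and misses by 0.1 kcal/mol: within the allowance. The 162 steps counted include this step.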